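`C[n:8]1[n:4][n:7][c:1](-c2ccc(-c3ncco3)cc2)[n:9]1`

Which groups sit on the reacting atoms? A methyl group sits on N8, and C1 bears a benzene ring that carries an oxazole ring in the para position. N4 and N7 bear no group at all, and none of the reacting atoms carries a hydrogen atom. The reaction as drawn is `C[n:8]1[n:4][n:7][c:1](-c2ccc(-c3ncco3)cc2)[n:9]1>>C[N-:8][N+:9]#[C:1]c1ccc(-c2ncco2)cc1.[N:4]#[N:7]`.

The step drawn here, read from left to right, is a loss of dinitrogen from a 2-substituted tetrazole to a nitrile imine.

What stands on the left? One molecule, `Cn1nnc(-c2ccc(-c3ncco3)cc2)n1`. Its tetrazole ring has five members, four nitrogen atoms and one carbon atom.

What stands on the right? Two molecules. One is dinitrogen, `[N:4]#[N:7]`, made of N4 and N7 alone. The other is the nitrile imine `C[N-:8][N+:9]#[C:1]c1ccc(-c2ncco2)cc1`, whose reacting atoms form an open chain with N9 in the middle, C1 at one end and N8 at the other.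

Which bonds are gone? C1-N7 breaks and N8-N4 breaks. These two ring bonds are the ones that tie the pair N4 and N7 to the rest of the molecule.

Which bonds are new? The drawing joins no two atoms that were apart on the left, and the two breaking bonds are the whole list of connections that change. What is new on the right lies in how two remaining bonds are drawn: N4-N7 is a triple bond in dinitrogen, and C1-N9 is a triple bond in the nitrile imine.

Where do formal charges stand? The reactant is drawn uncharged; on the product side N8 bears a formal negative charge and N9 a formal positive one.

A single level serves throughout, B3LYP-D3(BJ)/def2-SVP in the gas phase, for geometries and harmonic frequencies too; the class is one in which one molecule becomes two; the two reaction energies told here are taken between the separate, relaxed molecules of the two sides, as the product side's energy less the reactant side's. This step's reaction energy is 28.3 kcal/mol in electronic energy and 22.7 kcal/mol with zero-point energy: a correction of -5.6 kcal/mol. Zero-point energy is what vibrations hold even at absolute zero; two molecules made from one have fewer vibrations together than the one had. Taking every class together, over 8,144 computed steps in which one molecule becomes two, none larger than 24 non-hydrogen atoms, -3.8 kcal/mol is the median correction, and from -5.0 kcal/mol to -2.4 kcal/mol lie four in five; for any such step of a class not counted here: take 3.8 kcal/mol off its electronic reaction energy; margin 1.4 kcal/mol. Among 274 counted steps of this class the median correction is -5.2 kcal/mol; -5.4 kcal/mol to -4.8 kcal/mol holds four in five; this step's own correction lies under that range. The finer rule puts the reaction energy with zero-point energy of a further step of the class at its electronic reaction energy less 5.2 kcal/mol, margin 0.4 kcal/mol, as far as that range reaches from the median; the two margins come from how far the corrections scatter; the error of the level itself is in neither. The coarser rule, worked on this step, gives 24.5 kcal/mol where the calculation has 22.7 kcal/mol: 1.8 kcal/mol apart, outside the coarser rule's margin of 1.4 kcal/mol. The class's rule on this step: 28.3 kcal/mol less 5.2 kcal/mol gives 23.1 kcal/mol, 0.4 kcal/mol from the computed 22.7 kcal/mol, inside the class's margin of 0.4 kcal/mol; of the two the class's rule lands nearer; a step beyond the end of the class's range that lies nearer the median can still lie inside the class's margin, which is that range's longer side.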